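In `C[C@@H:3]1[C:1](=[O:6])[CH2:5][CH:7]=[C:8]1c1ccc(Br)cc1>>C/[CH:3]=[C:8](\c1ccc(Br)cc1)[CH:7]=[CH2:5].[C-:1]#[O+:6]`, the carbonyl carbon C1 sits in a five-membered ring between two neighbours. One neighbour, C3, carries a methyl group and is joined to C8 of the ring double bond. The other neighbour, C5, is a methylene carbon attached to C7, the remaining carbon of that double bond. C8 bears the bromophenyl group, so both substituents stand on the C3 and C8 side of the ring.

The step drawn here, read from left to right, is a cheletropic loss of carbon monoxide from a cyclic ketone to a diene.

As drawn, C3-C1 and C5-C1 both break, and C1 leaves with O6 as carbon monoxide. In the four-carbon chain that remains, C3-C8 rises to a double bond, C7-C5 rises to a double bond and C8-C7 drops to a single bond. The bromophenyl group then stands on an inner carbon of the diene, and the methyl group on one of its ends.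

The forecaster reasoned that the barrier would come from the need to stretch both ring bonds to C1 before the diene and carbon monoxide had formed. It expected stabilisation from the aryl and methyl groups to lower that barrier. The forecaster reasoned that the loss of two carbon-carbon single bonds would be offset by the triple bond of carbon monoxide and the conjugated diene. It expected a step that ended uphill in electronic energy.

For what follows, energies are given in electronic energy at ωB97M-V/def2-TZVP//B3LYP-D3(BJ)/def2-SVP in the gas phase, unless something else is named, and a barrier is counted from the reactant at its lowest located minimum. How high is the saddle point of this step? The calculation gives a 55.6 kcal/mol barrier in electronic energy above the reactant at its lowest located minimum at ωB97M-V/def2-TZVP//B3LYP-D3(BJ)/def2-SVP in the gas phase. The blind forecast of 46.0 kcal/mol for the barrier in electronic energy above the reactant at its lowest located minimum at ωB97M-V/def2-TZVP//B3LYP-D3(BJ)/def2-SVP in the gas phase lies 9.6 kcal/mol under the calculated value.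

The same structures can be carried through other levels. Across those on hand, the barrier in electronic energy above the reactant at its lowest located minimum in the gas phase, always with the saddle point and the minima on both sides as optimised at B3LYP-D3(BJ)/def2-SVP, comes to 53.6 kcal/mol at B3LYP-D3(BJ)/def2-SVP, 53.5 kcal/mol at M06-2X/def2-TZVP, 56.6 kcal/mol at PBE0-D3(BJ)/def2-TZVP and 55.6 kcal/mol at ωB97M-V/def2-TZVP. Taken one at a time, set against B3LYP-D3(BJ)/def2-SVP, M06-2X/def2-TZVP//B3LYP-D3(BJ)/def2-SVP moves the barrier, counted from the reactant at its lowest located minimum, by 0.1 kcal/mol, which counts as about the same, both in electronic energy in the gas phase. Set against B3LYP-D3(BJ)/def2-SVP, PBE0-D3(BJ)/def2-TZVP//B3LYP-D3(BJ)/def2-SVP raises the barrier, counted from the reactant at its lowest located minimum, by 3.0 kcal/mol, both in electronic energy in the gas phase.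

Two continuum treatments of each of two solvents complete the comparison. Going from the gas phase to a conductor-like polarizable continuum model of toluene at B3LYP-D3(BJ)/def2-SVP, in electronic energy, raises the barrier, counted from the reactant at its lowest located minimum, by 1.2 kcal/mol, and going from the gas phase to the SMD (solvation model based on density) continuum model of toluene at B3LYP-D3(BJ)/def2-SVP, in electronic energy, raises the barrier, counted from the reactant at its lowest located minimum, by 2.6 kcal/mol. Going from the gas phase to a conductor-like polarizable continuum model of acetonitrile at B3LYP-D3(BJ)/def2-SVP, in electronic energy, raises the barrier, counted from the reactant at its lowest located minimum, by 2.3 kcal/mol, and going from the gas phase to the SMD (solvation model based on density) continuum model of acetonitrile at B3LYP-D3(BJ)/def2-SVP, in electronic energy, raises the barrier, counted from the reactant at its lowest located minimum, by 3.6 kcal/mol.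

What remains is where the step leads. The path ends with a reaction energy in electronic energy between the minima at the two ends of the path at ωB97M-V/def2-TZVP//B3LYP-D3(BJ)/def2-SVP in the gas phase that comes to 25.2 kcal/mol. The geometry's own level has a reaction energy in electronic energy between the minima at the two ends of the path at B3LYP-D3(BJ)/def2-SVP in the gas phase that comes to 29.5 kcal/mol. The separated products show a reaction energy in electronic energy between the separate, relaxed molecules of the two sides at ωB97M-V/def2-TZVP//B3LYP-D3(BJ)/def2-SVP in the gas phase that comes to 25.1 kcal/mol. The blind forecast of 8.0 kcal/mol for the reaction energy in electronic energy between the separate, relaxed molecules of the two sides at ωB97M-V/def2-TZVP//B3LYP-D3(BJ)/def2-SVP in the gas phase lies 17.1 kcal/mol under the calculated value.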